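`COC[C@@H:3]1[CH:7]=[CH:1][CH2:6][O:8][S@:2]1=O>>COC/[CH:3]=[CH:7]/[CH:1]=[CH2:6].O=[S:2]=[O:8]`

`N#Cc1ccc([C@@H:3]2[CH:7]=[CH:1][CH2:6][O:8][S@:2]2=O)cc1>>N#Cc1ccc(/[CH:3]=[CH:7]/[CH:1]=[CH2:6])cc1.O=[S:2]=[O:8]`

Each of the two reactions drawn here, read from left to right, is a retro-hetero-Diels-Alder loss of sulfur dioxide from a sultine to a diene.

Both reactions start from the same six-membered ring, which runs C3, C7, C1, C6, O8, S2 and back to C3. C7 and C1 share the ring's carbon-carbon double bond. C6 is a methylene joined to the ring oxygen O8. S2 is a sulfur bound to O8 and C3, and it also holds a second oxygen, doubly bonded and outside the ring.

In both the methoxymethyl member and the 4-cyanophenyl member, two bonds break: C3-S2 and C6-O8. C7-C1 drops to a single bond, while C3-C7 rises to a double bond, C1-C6 rises to a double bond and O8-S2 rises to a double bond.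

The one group that differs sits on C3, which is an end of the breaking C3-S2 bond. The methoxymethyl member has a methylene on C3, and that methylene bears a methoxy group. The 4-cyanophenyl member has a benzene ring bound directly to C3, with a cyano group para to C3. The rest of the two molecules is drawn alike.

Each reaction gives two molecules. One is sulfur dioxide, made up of S2, O8 and the second oxygen. The other is a four-carbon diene running C3, C7, C1, C6, which ends in a bare methylene at C6 and keeps the varied group on C3.

Which barrier is the lower is said only for gaps over 1.0 kcal/mol; either member's barrier starts from the reactant at its lowest located minimum; the kind of energy and the level stay the same throughout: electronic energy, at B3LYP-D3(BJ)/def2-SVP; no structure is optimised anew in the solvent model: the geometries are the gas-phase ones.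

In the gas phase one finds a barrier of 20.7 kcal/mol for the methoxymethyl member and of 17.4 kcal/mol for the 4-cyanophenyl member: the 4-cyanophenyl member has the lower barrier, by 3.3 kcal/mol.

For the methoxymethyl member the barrier in a conductor-like polarizable continuum model of acetonitrile is 20.6 kcal/mol, for the 4-cyanophenyl member it is 17.8 kcal/mol, a gap of 2.8 kcal/mol with the 4-cyanophenyl member as the lower.

The methoxymethyl member's barrier moves by -0.1 kcal/mol from the gas phase to the conductor-like model of acetonitrile, the 4-cyanophenyl member's by +0.4 kcal/mol; taken as the 4-cyanophenyl member's barrier less the methoxymethyl member's, the gap is -3.3 kcal/mol in the gas phase and -2.8 kcal/mol in the conductor-like model of acetonitrile, a move of 0.5 kcal/mol.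

With 240 pairs of 221 reactions of this class counted, a single barrier moves by a median of 0.5 kcal/mol, the gap of a pair by a median of 0.3 kcal/mol, signs left aside; eight of ten gaps stay within 0.7 kcal/mol; 117 of the pairs have a gap that is called in the gas phase: in the conductor-like model of acetonitrile the order is kept in 109 of these, turned round in none and too close to call in 8; the count takes in this pair too.

As for a further pair of this class, the gap in the gas phase carries over to the conductor-like model of acetonitrile as it is, within 0.7 kcal/mol in eight cases of ten; a single barrier moves further, though by less than twice as much: 0.5 kcal/mol in the median against 0.3 kcal/mol; none of these numbers says how accurate the continuum model is.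

This pair's gap moves by 0.5 kcal/mol, within the allowance of 0.7 kcal/mol; the order of the two holds, with the 4-cyanophenyl member the lower in the gas phase as in the conductor-like model of acetonitrile.

How often such an estimate holds was counted on some computed cases of the class; for further cases it may hold less often.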